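`N#C[CH2:8][C:2](=O)[N:5]=[N+:9]=[N-:3]>>N#C[CH2:8][N:5]=[C:2]=O.[N:9]#[N:3]`

`C[CH2:8][C:2](=O)[N:5]=[N+:9]=[N-:3]>>C[CH2:8][N:5]=[C:2]=O.[N:9]#[N:3]`

One class holds both reactions shown: taken from left to right as drawn, either one is a Curtius rearrangement.

The single change between the two structures is the group on C2: cyanomethyl in the cyanomethyl member, ethyl in the ethyl member. In each member the left-hand side is one molecule, an acyl azide, in which C2 bears the group through C8 and is bonded to N5, the end of the chain of N5, N9 and N3. The right-hand side is two molecules: an isocyanate and dinitrogen, made up of N9 and N3. For both members C8-N5 is a new bond, C2-N5 rises to a double bond and N9-N3 rises to a triple bond. C8-C2 breaks and N5-N9 breaks. On the left-hand side the changed group is on C2, and on the right-hand side it is on N5; both are atoms whose bonds change, and so is C8, the group's own attached atom. On both sides the cyano group of the cyanomethyl member and the methyl end of the ethyl member stand on C8, next to such an atom.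

The structures of reactants and products were optimised once, in the gas phase, and both media use them; lower means more negative or less positive, and a lower member is named only where the two differ by more than 1.0 kcal/mol; either member's reaction energy is a difference between the separate, relaxed molecules of the two sides: right-hand side less left-hand side; the reaction energies compared are electronic ones, from the single level B3LYP-D3(BJ)/def2-SVP. The cyanomethyl member's reaction energy in the gas phase amounts to -41.2 kcal/mol, the ethyl member's to -43.0 kcal/mol; the difference comes to 1.8 kcal/mol, and the lower value belongs to the ethyl member. In a conductor-like polarizable continuum model of toluene the reaction energy of the cyanomethyl member is -40.1 kcal/mol and that of the ethyl member -42.7 kcal/mol; the ethyl member's reaction energy is the lower of the two, by 2.6 kcal/mol. The difference, the ethyl member's reaction energy less the cyanomethyl member's, is what a formal exchange would cost or give: the ethyl member's reaction forwards together with the cyanomethyl member's backwards. From the gas phase to the conductor-like model of toluene, +1.1 kcal/mol is the shift of the cyanomethyl member's reaction energy and +0.3 kcal/mol that of the ethyl member's; the difference reads -1.8 kcal/mol in the gas phase and -2.6 kcal/mol in the conductor-like model of toluene and so changes by 0.8 kcal/mol. From 203 reactions of this class 297 pairs were formed and counted: the median sizes are 0.3 kcal/mol for the shift of a reaction energy and 0.2 kcal/mol for the change of a difference; in eight pairs out of ten the change stays at 0.5 kcal/mol or less; a lower member is named in the gas phase in 148 pairs; in the conductor-like model of toluene that member stays lower in 139, gives way in none, and the call is too close in 9; that count includes this pair. In the case of one more pair from this class, take the difference in the conductor-like model of toluene to be its value in the gas phase: within 0.5 kcal/mol of that value eight times out of ten; of the 148 ranked pairs the ranking survives in 139; for a single reaction energy the median shift is 0.3 kcal/mol, above the difference's 0.2 kcal/mol yet under two times that; the accuracy of the continuum model is not what these counts test. Held against that rule, this pair's difference changes by 0.8 kcal/mol, outside the rule's 0.5 kcal/mol; in the gas phase as in the conductor-like model of toluene, the lower reaction energy belongs to the ethyl member.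

How often such an estimate holds was counted on some computed cases of the class; for further cases it may hold less often.

With the geometries unchanged, a better level, ωB97M-V/def2-TZVP, gives gas-phase reaction energies of -50.4 kcal/mol for the cyanomethyl member and -51.8 kcal/mol for the ethyl member.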